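`C[C:8]1(N)[NH:2][C:9](=O)[CH2:1]1`

On C8 of `C[C:8]1(N)[CH2:1][C:9](=O)[NH:2]1` sit a methyl group and an amino group, and C8 is also bonded to the ring nitrogen N2 and to the methylene carbon C1. C9 carries the carbonyl oxygen and stands between N2 and C1, while N2 carries one hydrogen. The step as drawn is `C[C:8]1(N)[NH:2][C:9](=O)[CH2:1]1>>[H]/[N:2]=[C:8](/C)N.O=[C:9]=[CH2:1]`. The class of this step gathers steps that start from one molecule, drawn from two public data sets and recomputed at one level, in each of which, as here, a carbon-carbon bond breaks, a carbon-nitrogen bond breaks, a carbon-carbon single bond becomes a double bond and a carbon-nitrogen single bond becomes a double bond. Of a structure only the changing bonds, and which of them have an atom in common, decide on membership; 9 non-hydrogen atoms is the largest member's size.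

The starting molecule is a four-membered lactam: N2, C9, C1 and C8 make up the ring, and the amide link runs between N2 and C9. The amino group and the methyl group stand outside the ring, both on C8. All four ring bonds change in this step. C8-C1 breaks. N2-C9 breaks. These two bonds share no atom. C1-C9 rises to a double bond, and C8-N2 rises to a double bond. At the saddle point the reacting atoms C8, N2, C9 and C1 form a ring of four atoms. One molecule gives two. In `[H]/[N:2]=[C:8](/C)N`, acetamidine, C8 now bears the methyl group, the amino group and a double bond to N2, and N2 bears one hydrogen. In `[CH2:1]=[C:9]=O`, ketene, C9 now bears the oxygen and a double bond to C1, and C1 bears two hydrogens.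

Measured from the minimum at the reactant end of the path, the two barriers share one level, B3LYP-D3(BJ)/def2-SVP, which also gave geometries and harmonic frequencies; the gas counts as ideal, 1 atm, 298.15 K; in this class one molecule passes through the saddle point. Three terms lead from the electronic barrier to the free energy of activation: zero-point energy, thermal enthalpy, and minus the temperature times the entropy, each as a change. This step has an electronic barrier of 42.1 kcal/mol; in free energy it stands at 40.7 kcal/mol: a correction of -1.4 kcal/mol. 77 steps counted for the class: a median correction of -3.5 kcal/mol, four in five between -4.7 kcal/mol and -2.2 kcal/mol; this step's correction lies over that range. An estimate for a further step of the class: its electronic barrier with 3.5 kcal/mol taken off, give or take 1.3 kcal/mol; at least four counted steps in five bear that out. What the median correction gives here, 38.6 kcal/mol, misses the computed 40.7 kcal/mol by 2.1 kcal/mol: outside the margin.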